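The starting molecule, `C[n:4]1[n:9][n:1][c:7](-c2ccc(-c3ccccc3)cc2)[n:3]1`, is built on a five-membered ring of four nitrogen atoms and one carbon atom. A methyl group sits on N4, and a biphenyl group sits on C7, the only ring carbon. N3 stands between these two substituted atoms, bonded to both of them. On the other side of the ring, N9 is attached to N4 and N1 is attached to C7, and N9 and N1 are bonded to each other. The step is drawn as `C[n:4]1[n:9][n:1][c:7](-c2ccc(-c3ccccc3)cc2)[n:3]1>>C[N-:4][N+:3]#[C:7]c1ccc(-c2ccccc2)cc1.[N:9]#[N:1]`.

As drawn, from left to right, this step is a loss of dinitrogen from a 2,5-disubstituted tetrazole to a nitrile imine.

Reading the two sides against each other, C7-N1 breaks and N4-N9 breaks. The pair N9 and N1 leaves as a separate molecule, with N9-N1 drawn as a triple bond. What remains is an open chain in which C7-N3 is also drawn as a triple bond. N3 carries a formal positive charge and N4 a formal negative charge, while the methyl group stays on N4 and the biphenyl group stays on C7.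

The saddle point and the minima on both sides were optimised at B3LYP-D3(BJ)/def2-SVP. Energies at B3LYP/6-31G(d) and at M06-2X/6-311+G(d,p) are single points on those geometries. Two questions are open. How high is the barrier to breaking the ring at each of these levels? And how many kilocalories separate each single-point barrier from that of the level at which the geometries were found?

Barriers are counted from the reactant at its lowest located minimum; unless something else is named they are given in electronic energy, in the gas phase, at B3LYP-D3(BJ)/def2-SVP. Breaking the two ring bonds costs the molecule a barrier in electronic energy above the reactant at its lowest located minimum at B3LYP-D3(BJ)/def2-SVP in the gas phase that comes to 44.0 kcal/mol. The first single point yields a barrier in electronic energy above the reactant at its lowest located minimum at B3LYP/6-31G(d)//B3LYP-D3(BJ)/def2-SVP in the gas phase that comes to 42.8 kcal/mol. Next comes a barrier in electronic energy above the reactant at its lowest located minimum at M06-2X/6-311+G(d,p)//B3LYP-D3(BJ)/def2-SVP in the gas phase that comes to 50.2 kcal/mol.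

The two sides of the equation can be compared in the same sequence. For the ring and its two fragments, the calculation arrives at a 28.1 kcal/mol reaction energy in electronic energy between the separate, relaxed molecules of the two sides at B3LYP-D3(BJ)/def2-SVP in the gas phase. The first single point yields a 24.8 kcal/mol reaction energy in electronic energy between the separate, relaxed molecules of the two sides at B3LYP/6-31G(d)//B3LYP-D3(BJ)/def2-SVP in the gas phase. Next comes a 26.7 kcal/mol reaction energy in electronic energy between the separate, relaxed molecules of the two sides at M06-2X/6-311+G(d,p)//B3LYP-D3(BJ)/def2-SVP in the gas phase.

What remains is the difference between each single-point barrier and the barrier at the level of the geometries, taken in the same sequence. In electronic energy in the gas phase, the change from B3LYP-D3(BJ)/def2-SVP to B3LYP/6-31G(d)//B3LYP-D3(BJ)/def2-SVP lowers the barrier, counted from the reactant at its lowest located minimum, by 1.2 kcal/mol. Next, in electronic energy in the gas phase, the change from B3LYP-D3(BJ)/def2-SVP to M06-2X/6-311+G(d,p)//B3LYP-D3(BJ)/def2-SVP raises the barrier, counted from the reactant at its lowest located minimum, by 6.3 kcal/mol.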